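`O=[C:3]1[O:4][C@@H:10]2[CH:5]=[CH:1][C@@:8]1(F)[CH:2]=[CH:7]2`

The one change is on C7: `O=[C:3]1[O:4][C@@H:10]2[CH:5]=[CH:1][C@@:8]1(F)[CH:2]=[CH:7]2` carries a hydrogen there, and `CC(C)(C)[C:7]1=[CH:2][C@:8]2(F)[C:3](=O)[O:4][C@H:10]1[CH:5]=[CH:1]2` carries a tert-butyl group. Everything else in the two molecules is the same. In each, C8 bears the fluorine and is bonded to C3, C1 and C2, while C10 is bonded to O4, C5 and C7; the lactone unit of C3 and O4 links C8 to C10. Two bonds break in the step, C8-C3 and C10-O4. Carbon dioxide, `O=C=O`, leaves, and the carbocycle remains as `Fc1ccccc1` in the hydrogen member and as `CC(C)(C)c1cccc(F)c1` in the tert-butyl member.

Where does the varied group stand relative to these bonds? C7 is bonded directly to C10, one end of C10-O4, and C2 lies between C7 and C8, the end of C8-C3 on that side. The group stands next to a reacting atom. Three questions are open. Does the group alter the barrier of the step? Does it alter the way the two bonds share the change at the transition state? And where does each member end?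

The level is ωB97M-V/def2-TZVP//B3LYP-D3(BJ)/def2-SVP in the gas phase and the energies are given in electronic energy, unless something else is named; a barrier is counted from the reactant at its lowest located minimum. The barrier comes next. Going from the hydrogen member to the tert-butyl member raises the barrier in electronic energy above the reactant at its lowest located minimum at ωB97M-V/def2-TZVP//B3LYP-D3(BJ)/def2-SVP in the gas phase by 1.3 kcal/mol, from 18.0 kcal/mol to 19.3 kcal/mol.

Now the transition states. Charges are IAO charges and bond orders are Wiberg bond orders in the IAO basis, at B3LYP-D3(BJ)/def2-SVP. The group stands beside C10. The bond to take up now is C10-O4, and then C8-C3, in each member. Which of the two has come further? C10-O4 is further along than C8-C3 at the transition state of the hydrogen member, and at the transition state of the tert-butyl member, C10-O4 is further along than C8-C3. How far along the path does the saddle point stand? In the calculation, the transition state is early in both members. What of the charges and the evenness of the change? The two members are about the same in the mean share of their change in bond order that the two breaking bonds have made, the charge on C8, the charge on C10, the charge on O4, the charge on C3 and the synchronicity, all at the transition state.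

For the end of the step, the reaction energy in electronic energy between the separate, relaxed molecules of the two sides at ωB97M-V/def2-TZVP//B3LYP-D3(BJ)/def2-SVP in the gas phase for the tert-butyl member, -44.6 kcal/mol, is higher than that for the hydrogen member, -48.9 kcal/mol. The method that supplied the geometries has a barrier of its own for each member: the barrier in electronic energy above the reactant at its lowest located minimum at B3LYP-D3(BJ)/def2-SVP in the gas phase for the tert-butyl member, 14.2 kcal/mol, is higher than that for the hydrogen member, 13.1 kcal/mol.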